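Which bonds have to be broken and which have to be made in `C[Si](C)(C)[C:6]1=[C:4](C)[CH2:8][C:3](=[O:1])[CH2:2]1>>C[Si](C)(C)[C:6]([C:4](C)=[CH2:8])=[CH2:2].[C-:3]#[O+:1]`?

The bonds to break are C2-C3 and C8-C3, and the new double bonds lie on atom pairs that are already joined: C2-C6 rises to a double bond, and C4-C8 rises to a double bond. The step drawn here, read from left to right, is a cheletropic loss of carbon monoxide from a cyclic ketone to a diene.

On the left stands a single molecule, `C[C:4]1=[C:6]([Si](C)(C)C)[CH2:2][C:3](=[O:1])[CH2:8]1`, a ketone with a ring of five carbon atoms and one double bond in that ring. Its carbonyl carbon C3 carries O1 and is bonded to the two ring methylene carbons, C2 and C8. The ring double bond is C6-C4, and on the product side C6-C4 drops to a single bond. C6 carries the trimethylsilyl group and is bonded to C2; C4 carries the methyl group and is bonded to C8.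

On the right stand two molecules. One is the diene `[CH2:8]=[C:4](C)[C:6](=[CH2:2])[Si](C)(C)C`, a chain of four carbons running C2, C6, C4, C8, with methylene ends at C2 and C8. The other is carbon monoxide, `[C-:3]#[O+:1]`, made of C3 and O1: the double bond C3-O1 of the ketone is drawn here as a triple bond, with a formal negative charge on C3 and a formal positive charge on O1.

All energies are electronic energies in the gas phase; the geometries come from B3LYP-D3(BJ)/def2-SVP and stay the same at both levels; each reaction energy is taken between the separate, relaxed molecules of the two sides. From B3LYP/def2-SVP to B3LYP-D3(BJ)/def2-SVP this step's reaction energy goes from 30.9 kcal/mol to 33.7 kcal/mol: a shift of +2.8 kcal/mol. Among the 454 steps counted for this class, the shift has a median of +3.7 kcal/mol, eight of ten from +2.7 kcal/mol to +4.2 kcal/mol; among those counted, this step lies inside that span. On a further step of the class, the reaction energy at B3LYP-D3(BJ)/def2-SVP is estimated as the one at B3LYP/def2-SVP plus 3.7 kcal/mol; the margin is 1.0 kcal/mol (how far the span above reaches from its median); what the margin covers is the shift's spread among the counted steps, not the error of either level. On this step: 30.9 kcal/mol plus 3.7 kcal/mol gives 34.6 kcal/mol; at B3LYP-D3(BJ)/def2-SVP the calculation gives 33.7 kcal/mol, a gap of 0.9 kcal/mol, inside the margin. On the same geometries the more reliable ωB97M-V/def2-TZVP gives this step a reaction energy of +27.7 kcal/mol.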